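How do I read this step from its structures, and what barrier goes with it?

Start with the drawing: `C[N+:9](=[CH2:6])[C-:3](C(F)(F)F)[C:1](CC#N)=[O:2]>>C[N:9]1[CH2:6][O:2][C:1](CC#N)=[C:3]1C(F)(F)F`.

The step drawn here, read from left to right, is a ring closure of an acyl azomethine ylide to a 4-oxazoline.

Take the groups around the reacting atoms one at a time. N9 carries a methyl group and the formal positive charge, and it is joined by a double bond to the methylene carbon C6 and by a single bond to C3. C3 carries the formal negative charge and a trifluoromethyl group. Its remaining neighbour is C1, a ketone carbon that bears a cyanomethyl group and is double-bonded to O2. O2 has no other partner in the reactant, and C6 is the atom it reaches. C6-O2 forms as the new bond. N9-C6 drops to a single bond, C1-O2 drops to a single bond, and C3-C1 rises to a double bond. The product is a neutral molecule, and neither formal charge remains. Its five-membered ring is made up of N9, C6, O2, C1 and C3, with O2 as the ring oxygen between C6 and C1.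

Every barrier is taken from the reactant at its lowest located minimum; every structure stays as optimised in the gas phase; a solvent model changes the energy alone; the level is B3LYP-D3(BJ)/def2-SVP throughout, and the kind of energy is electronic.

This step's barrier stands at 5.9 kcal/mol in the gas phase and at 6.5 kcal/mol in a conductor-like polarizable continuum model of toluene: a change of +0.6 kcal/mol.

Taking the 43 counted steps of the class together, this change of medium moves the barrier by +0.6 kcal/mol in the median; +0.2 kcal/mol to +1.0 kcal/mol covers eight of ten steps; this step is one of the counted; it lies within that span.

With a further step of the class in view, add 0.6 kcal/mol to the value in the gas phase, and the result estimates that step's barrier in the conductor-like model of toluene; the margin that goes with the estimate is 0.4 kcal/mol, the farthest that the span runs from its median; that margin is on the change of medium alone; the margin of this class is larger than half of its median shift (0.4 kcal/mol against 0.6 kcal/mol): in eight of ten counted steps the barrier shifts the same way, by +0.2 kcal/mol at one end and +1.0 kcal/mol at the other.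

For the step at hand, 5.9 kcal/mol plus 0.6 kcal/mol gives 6.5 kcal/mol, the very value computed in the conductor-like model of toluene, to the tenth; without the 0.6 kcal/mol of the rule the gap is 0.6 kcal/mol.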